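`CO[c:5]1[cH:3][cH:1]o[cH:6]1.C/[CH:8]=[CH:2]/[N+](=O)[O-]>>CO[C:5]1=[CH:3][C@@H:1]2O[C@H:6]1[C@H:2]([N+](=O)[O-])[C@H:8]2C`

`N#C[c:5]1[cH:3][cH:1]o[cH:6]1.C/[CH:8]=[CH:2]/[N+](=O)[O-]>>C[C@@H:8]1[C@@H:1]2O[C@@H:6]([C:5](C#N)=[CH:3]2)[C@H:2]1[N+](=O)[O-]`

The two reactions drawn here belong to one class: read from left to right, each is a Diels-Alder reaction.

Same in both members: an alkene with a methyl group on C8 and a nitro group on C2, and a furan ring whose oxygen is bonded to C1 and C6, with C3 and C5 completing the five-membered ring. The furan is the diene, with C1 and C6 as its ends, and the alkene is the dienophile. Two bonds form in both reactions, C1-C8 and C6-C2, and no bond is drawn as breaking outright. Within the furan, C3-C5 rises to a double bond, while C1-C3 and C5-C6 each drop to a single bond. In the alkene, C8-C2 drops to a single bond.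

The one group that changes sits on C5: a methoxy group, bonded through its oxygen, in the methoxy member, and a cyano group, bonded through its carbon, in the cyano member. C5 takes on no new partner itself, but it stands directly next to C6, which does.

Each product is bicyclic: a six-membered carbon ring of C1, C3, C5, C6, C2 and C8, bridged across C1 and C6 by the old furan oxygen. C3 and C5 carry its one carbon-carbon double bond, with the methoxy or cyano group on C5.

The energies at both levels rest on the geometries optimised at B3LYP-D3(BJ)/def2-SVP; either member's barrier starts from the separated molecules; at 1.0 kcal/mol or less a gap counts as too close to call; every barrier below is an electronic energy in the gas phase.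

The barriers at B3LYP-D3(BJ)/def2-SVP are 9.3 kcal/mol for the methoxy member and 17.2 kcal/mol for the cyano member; between the two lies a gap of 7.9 kcal/mol, the methoxy member being the lower.

For the methoxy member the barrier at ωB97M-V/def2-TZVP is 14.7 kcal/mol, for the cyano member it is 21.3 kcal/mol; the methoxy member's is the lower by 6.6 kcal/mol.

Set against B3LYP-D3(BJ)/def2-SVP, ωB97M-V/def2-TZVP moves the methoxy member's barrier by +5.4 kcal/mol and the cyano member's by +4.1 kcal/mol; the cyano member's barrier less the methoxy member's makes a gap of +7.9 kcal/mol before the change and of +6.6 kcal/mol after, a move of 1.3 kcal/mol.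

Taking the counted pairs of the class together, 3,504 pairs of 3,747 reactions, barriers move by 6.8 kcal/mol in the median, gaps by 0.4 kcal/mol, each taken without its sign; in eight of ten pairs the gap moves by 0.8 kcal/mol at most; 2,050 of the pairs have a gap that is called at B3LYP-D3(BJ)/def2-SVP: at ωB97M-V/def2-TZVP the order is kept in 1,708 of these, turned round in 3 and too close to call in 339; this pair is one of those counted.

As for a further pair of this class, the gap at ωB97M-V/def2-TZVP is usually found within 0.8 kcal/mol of the gap at B3LYP-D3(BJ)/def2-SVP; against a gap's 0.4 kcal/mol, a barrier's own median move is 6.8 kcal/mol: twice as much or more; what is counted is how the change of level carries through a pair, not the error of either level.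

Here the gap moves by 1.3 kcal/mol and so lies beyond the 0.8 kcal/mol that eight of ten keep; the order of the two holds, with the methoxy member the lower at B3LYP-D3(BJ)/def2-SVP as at ωB97M-V/def2-TZVP.

How often such an estimate holds was counted on some computed cases of the class; for further cases it may hold less often.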